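Groups, straight from the drawing: `c1ccc([C:3]#[N+:5][N-:9][C:2](C2OCCO2)=[CH2:6])cc1>>c1ccc([C:3]2=[N:5][N:9]=[C:2](C3OCCO3)[CH2:6]2)cc1`. A phenyl ring sits on C3, the carbon at one end of the chain. Next along comes N5, with the formal positive charge, then N9, with the formal negative charge. N9 is bonded to C2, which carries a dioxolane ring, attached through the carbon between its two oxygens. C2 is double-bonded to C6, a methylene end with two hydrogens. So the chain runs C3, N5, N9, C2, C6, and its two ends are C3 and C6.

The step drawn here, read from left to right, is a 1,5-electrocyclisation of an N-vinyl nitrile imine.

What has to change? C3-C6 forms, joining the two ends of the chain. The product holds a new five-membered ring of three carbons and two nitrogens. In the drawing, N9-C2 rises to a double bond and C2-C6 drops to a single bond, while C3-N5 is drawn triple on the left and double on the right. The formal charges of the left side are gone on the right side.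

That leaves some open questions. How far apart are the two chain ends at the saddle point? How far has each of these bonds moved by then? Does the charge on either end shift on the way there? How high is the barrier, and where does the step end?

Distance comes first. The optimised saddle point, with a single imaginary frequency of 440i cm-1, has C3-C6 measuring 2.39 Å at the transition state, and the closed ring has C3-C6 measuring 1.51 Å at the product end of the path.

Now the bonds. The bond orders are of Wiberg's kind, in the IAO basis and the charges are IAO charges, at B3LYP-D3(BJ)/def2-SVP. The new bond stands at C3-C6 with a bond order of 0.33 at the transition state, and C3-C6 has covered 28% of the way to its product bond order. Around the rest of the chain, the same structure has N9-C2 with a bond order of 1.31, C3-N5 with a bond order of 1.98 and C2-C6 with a bond order of 1.53. The transition state is early. Along the path the bonds change in one stage.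

On to the charges at the two chain ends. The phenyl-bearing end has 0.06 e on C3 at the reactant end of the path and 0.06 e on C3 at the transition state. The methylene end has -0.37 e on C6 at the reactant end of the path and -0.37 e on C6 at the transition state.

Now the height. Unless something else is named, an energy here is a free energy (low modes after Grimme, 1 M) at ωB97M-V/def2-TZVP on geometries from B3LYP-D3(BJ)/def2-SVP in the gas phase, and a barrier is counted from the minimum at the reactant end of the path. On the geometries optimised at B3LYP-D3(BJ)/def2-SVP, the saddle point's and those of the minima on both sides, the barrier in free energy (low modes after Grimme, 1 M) above the minimum at the reactant end of the path in the gas phase comes to 17.9 kcal/mol at B3LYP-D3(BJ)/def2-SVP, 17.8 kcal/mol at M06-2X/6-311+G(d,p), 15.8 kcal/mol at ωB97X-D/6-311+G(d,p), 16.9 kcal/mol at ωB97X-D/def2-TZVP and 14.3 kcal/mol at ωB97M-V/def2-TZVP.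

Does a continuum medium move that barrier? Going from the gas phase to a conductor-like polarizable continuum model of acetonitrile at B3LYP-D3(BJ)/def2-SVP, in electronic energy, lowers the barrier, counted from the reactant at its lowest located minimum, by 1.1 kcal/mol. Going from the gas phase to a conductor-like polarizable continuum model of toluene at B3LYP-D3(BJ)/def2-SVP, in electronic energy, moves the barrier, counted from the reactant at its lowest located minimum, by 0.6 kcal/mol, which counts as about the same.

Where does the step end? The path closes with a reaction energy in free energy (low modes after Grimme, 1 M) between the minima at the two ends of the path at ωB97M-V/def2-TZVP//B3LYP-D3(BJ)/def2-SVP in the gas phase that comes to -47.0 kcal/mol.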